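Look at the two structures with me, `C1=[N:6][CH2:7][CH2:5]O1` on the left and `[CH-:7]=[N+:6]=CO[CH3:5]` on the right, and start where the forecaster started. The forecaster thought that this step would take the saturated edge of the ring apart in a single motion. You can check the bookkeeping on the drawing yourself. The ring has five members. C5 is the methylene carbon next to the ring oxygen, C7 is the carbon next to N6, and H7 sits on C7. C5-C7 breaks, C7-H7 breaks, and C5-H7 forms. In the product C5 is a methyl group on the oxygen, and C7 carries a formal negative charge beside a formally positive N6.

What did the forecaster make of that? The forecaster reasoned that a hydrogen would have to migrate across a carbon-carbon bond that is itself coming apart. In the forecaster's view this would be about the least favourable way to move a hydrogen. The forecaster argued that the product would be a high-energy charged species, and that the oxygen could not make up for the cost of cleaving two strong bonds. The barrier was therefore expected to be very large. The forecaster concluded that the transition state should sit late on the path. And the hydrogen? The forecaster pictured H7 bridging the two separating carbons, and it reasoned that H7 would lie closer to C5 than to C7. The forecaster thought that growing anionic character on C7 would favour handing the hydrogen over to the carbon that becomes the methyl group. Both distances to H7 were expected to exceed that of an ordinary carbon-hydrogen bond.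

Now to the computed geometry, bond by bond. Begin with the bond that H7 is leaving. In the optimised structures you find C7-H7 measuring 1.10 Å at the reactant end of the path, and then C7-H7 measuring 1.26 Å at the transition state. The forecast of 1.45 Å for C7-H7 is 0.19 Å longer than the calculated value. What about the new partner? The saddle point has C5-H7 measuring 1.46 Å. On this distance, the forecast of 1.35 Å for C5-H7 is 0.11 Å shorter than the calculated value and counts as a hit. But the guess that H7 would lie closer to C5 than to C7 does not hold: at the saddle point it is still closer to C7. The third side of the triangle is the ring bond itself, which starts with C5-C7 measuring 1.55 Å at the reactant end of the path and reaches C5-C7 measuring 2.48 Å at the transition state.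

Lengths tell you where the atoms are; how far have the bonds themselves changed? One convention for that: charges are IAO charges and bond orders are Wiberg bond orders in the IAO basis, at B3LYP-D3(BJ)/def2-SVP. The carbon-carbon bond comes up with a C5-C7 bond order of 0.30 at the transition state, and C5-C7 has covered 70% of the way to its product bond order. For the two bonds to hydrogen you get a C7-H7 bond order of 0.58 and a C5-H7 bond order of 0.37. As for the sequence, along the path C5-H7 lags behind C5-C7, and along the path C7-H7 lags behind C5-C7. The bond outside the triangle takes part too, with a C7-N6 bond order of 1.56 at the transition state. Averaging over the triangle, the three forming and breaking bonds have made 49% of their change in bond order on average. Where on the path does that place the saddle point? The blind forecast that the transition state would be late does not hold: the saddle point is central.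

That leaves the height. You need to know how the energies are counted: barriers are counted from the minimum at the reactant end of the path; unless something else is named they are given in electronic energy, in the gas phase, at ωB97M-V/def2-TZVP//B3LYP-D3(BJ)/def2-SVP. How high is the climb, then? In the calculation, keeping the structures of the saddle point and of the minima on both sides as B3LYP-D3(BJ)/def2-SVP gave them, the barrier in electronic energy above the minimum at the reactant end of the path in the gas phase is 75.1 kcal/mol at B3LYP-D3(BJ)/def2-SVP, 84.6 kcal/mol at M06-2X/def2-TZVP and 85.8 kcal/mol at ωB97M-V/def2-TZVP. The blind forecast of 75.0 kcal/mol for the barrier in electronic energy above the minimum at the reactant end of the path at ωB97M-V/def2-TZVP//B3LYP-D3(BJ)/def2-SVP in the gas phase lies 10.8 kcal/mol under the calculated value.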